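Student: Carbonic acid and this enamine can close a four-membered ring in two orientations; what separates the two transition states, and how high is each barrier?

Tutor: Let us read the drawings before any number. In `O[C:7](O)=[O:2]` the carbon C7 carries two hydroxyl groups and a double bond to O2. In `C/[CH:5]=[CH:9]\N` the double bond runs between C5 and C9; a methyl group sits on C5 and an amino group on C9. Both channels join these four atoms into a ring of four. In channel 2, `O[C:7](O)=[O:2].C/[CH:5]=[CH:9]\N>>C[CH:5]1[C:7](O)(O)[O:2][CH:9]1N`, C5-C7 forms and C9-O2 forms, giving `C[CH:5]1[CH:9](N)[O:2][C:7]1(O)O`, where C9 bears both the amino group and the ring oxygen. In channel 1, `O[C:7](O)=[O:2].C/[CH:5]=[CH:9]\N>>C[CH:5]1[O:2][C:7](O)(O)[CH:9]1N`, C9-C7 forms and C5-O2 forms, giving `C[CH:5]1[O:2][C:7](O)(O)[CH:9]1N`, where the amino-bearing carbon stands next to the carbon with the two hydroxyl groups. In both, C9-C5 drops to a single bond and C7-O2 drops to a single bond.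

What would one expect from the structures alone? The forecaster reasoned that the nitrogen lone pair pushes electron density onto C5, and it reasoned that C9 could best carry positive character. The forecaster judged C7 to be the electrophilic atom of the acid and O2 its nucleophilic atom. Channel 2 should then pair each nucleophilic atom with an electrophilic one. Channel 1 would give neither new bond a good partner, in the forecaster's view. The forecaster expected that channel 2 would have the clearly lower barrier.

Now the saddle points. A word on terms: by bond order is meant the Wiberg bond order in the IAO basis, at B3LYP-D3(BJ)/def2-SVP on the data set's geometries. The saddle point of channel 2 shows C5-C7 at 1.64 Å and C9-O2 at 2.40 Å at the transition state of channel 2. On its two new bonds: at the transition state of channel 2, C5-C7 is further along than C9-O2, and on average the two forming bonds stand at 47% of their change in bond order at the transition state of channel 2. On its position: the transition state of channel 2 is central. The saddle point of channel 1 shows C9-C7 at 1.87 Å and C5-O2 at 2.09 Å at the transition state of channel 1. There, at the transition state of channel 1, C9-C7 is further along than C5-O2, and the transition state of channel 1 is early.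

Set side by side, the calculation gives two comparisons. On progress: the mean share of their change in bond order that the two forming bonds have made at the transition state of channel 2, 47%, is larger than that at the transition state of channel 1, 40%. On how evenly the changes are shared: the synchronicity at the transition state of channel 1, 0.67, is larger than that at the transition state of channel 2, 0.29.

For the energies we need a convention: the level is B3LYP-D3/TZVP in the gas phase and the energies are given in electronic energy, unless something else is named; a barrier is counted from the separate reactants, each as the data set optimised it on its own. The energies are the RGD1 data set's own, at B3LYP-D3/TZVP; the set assigned each saddle point to its reaction with a trained classifier and reports no path followed from any of them at a DFT level; bond orders and charges are ours, at B3LYP-D3(BJ)/def2-SVP on the data set's geometries. On which barrier is which: the blind forecast that channel 2 would have the lower barrier holds: the barrier in electronic energy at B3LYP-D3/TZVP in the gas phase (above the separate reactants, each as the data set optimised it on its own) on channel 2, 22.9 kcal/mol, is lower than that on channel 1, 49.0 kcal/mol. On the size of the gap: the blind forecast of 7.0 kcal/mol for the gap by which channel 2 would lie below the other, both barriers taken in electronic energy at B3LYP-D3/TZVP in the gas phase (above the separate reactants, each as the data set optimised it on its own), came out 19.1 kcal/mol too small. For the two product sides the calculation finds that the reaction energy in electronic energy at B3LYP-D3/TZVP in the gas phase (between the molecules of the two sides, each as the data set optimised it on its own) on channel 2, -0.2 kcal/mol, is lower than that on channel 1, 4.0 kcal/mol.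

What can be said of the outcome? The calculation finds that the barrier in electronic energy at B3LYP-D3/TZVP in the gas phase (above the separate reactants, each as the data set optimised it on its own) of channel 2 lies 26.1 kcal/mol below that of channel 1. No winner is named among these channels: the data set holds further channels from this reactant that are not told here.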